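Which groups sit on or next to the reacting atoms? The drawing of the step carries them: `COC(=O)O[C:7]1=[C:6](C)[N:2](C)[C:10](=[O:8])[C:4]1=[O:9]>>COC(=O)O[C:7](/[C:6](C)=[N:2]/C)=[C:4]=[O:9].[C-:10]#[O+:8]`.

As drawn, from left to right, this step is a loss of carbon monoxide from a pyrrole-2,3-dione to an imidoylketene.

What is the reactant? `COC(=O)O[C:7]1=[C:6](C)[N:2](C)[C:10](=[O:8])[C:4]1=[O:9]` is built on a ring of five atoms: N2, C10, C4, C7 and C6. N2 bears a methyl group, and so does C6. C10 carries the carbonyl oxygen O8 and C4 the carbonyl oxygen O9, which puts two carbonyl groups side by side. C7 bears the oxygen of a methyl carbonate group, and C7 and C6 share the double bond of the ring.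

What are the products? `C/[N:2]=[C:6](\C)[C:7](=[C:4]=[O:9])OC(=O)OC` is an open chain. It has a ketene unit, in which C4 is doubly bonded to both C7 and O9, and an imine unit at C6 and N2. `[C-:10]#[O+:8]` is carbon monoxide, made up of C10 and O8, with a formal minus charge on C10 and a formal plus charge on O8.

Which bonds are gone, and which are new? Two bonds break, N2-C10 and C10-C4, and these are the two ring bonds at C10. The product side holds no bond between atoms that are unbonded in the reactant. N2-C6 rises to a double bond, C4-C7 rises to a double bond, and C7-C6 drops to a single bond. C10-O8 is drawn double in the reactant and triple in carbon monoxide.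

One set of geometries, optimised at B3LYP-D3(BJ)/def2-SVP, serves both levels; all energies are electronic energies in the gas phase; reaction energies are differences between the separate, relaxed molecules of the two sides.

This step's reaction energy is 48.6 kcal/mol at B3LYP-D3(BJ)/def2-SVP and 38.8 kcal/mol at ωB97M-V/def2-TZVP, a shift of -9.8 kcal/mol.

Among the 226 steps counted for this class, the same change of level shifts the reaction energy by -10.5 kcal/mol in the median, by -11.2 kcal/mol to -9.6 kcal/mol in eight of ten; this step, one of those counted, lies inside that span.

As to a further step of the class, the estimate of the reaction energy at ωB97M-V/def2-TZVP is the value at B3LYP-D3(BJ)/def2-SVP less 10.5 kcal/mol, usually to within 0.9 kcal/mol, as far as that span reaches from the median; such a margin covers the move from one level to the other and says nothing of the error left at the second.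

This step by the rule: 48.6 kcal/mol less 10.5 kcal/mol comes to 38.1 kcal/mol, against 38.8 kcal/mol at ωB97M-V/def2-TZVP, a gap of 0.7 kcal/mol, inside the margin.

How often such an estimate holds was counted on some computed cases of the class; for further cases it may hold less often.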